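`C[N:8]=[N+:6]=[N-:7].COB(OC)/[CH:9]=[CH:1]/C`

Let us begin with the ring of five atoms in which the bonds change: N8, N6 and N7 of the azide chain, and C9 and C1 of the alkene. Here is the whole step on the board: `C[N:8]=[N+:6]=[N-:7].COB(OC)/[CH:9]=[CH:1]/C>>COB(OC)[C@@H:9]1[N:7]=[N:6][N:8](C)[C@H:1]1C`.

As drawn, from left to right, this step is a 1,3-dipolar cycloaddition of an azide to an alkene.

Let us read the left side atom by atom. The azide is a chain of three nitrogens; N8 carries a methyl group, N6 in the middle carries the formal plus charge, and N7 at the other end carries the formal minus charge. In the alkene, C9 carries a hydrogen and the boron atom with its two methoxy groups, and C1 carries a hydrogen and a methyl group.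

Now the right side. Two bonds form, N8-C1 and N7-C9, so a ring of five atoms closes, with boron on C9 and methyl groups on C1 and N8. C1-C9 drops to a single bond, and so does N8-N6. N6 and N7 are drawn with a double bond on both sides, and the formal charges are gone. Every atom keeps its old neighbours, and nothing is drawn as breaking.

Two definitions go on the board next. What follows is electronic energy at B3LYP-D3(BJ)/def2-SVP in the gas phase, with each barrier counted from the complex of the two partners, wherever nothing else is named. By bond order is meant the Wiberg bond order in the IAO basis.

Where along the path does the transition state lie? The transition state lies at 42% of the stretch of the path in which the bonds change. How high does it stand above the complex? The calculation puts the climb at an 18.0 kcal/mol barrier in electronic energy above the complex of the two partners at B3LYP-D3(BJ)/def2-SVP in the gas phase. Right beside it stands a 21.5 kcal/mol barrier in electronic energy above the complex of the two partners at ωB97M-V/def2-TZVP//B3LYP-D3(BJ)/def2-SVP in the gas phase.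

How far have the two forming bonds come at that saddle point? At the transition state the two forming bonds stand, on average, at 34% of their change in bond order; under 40% counts as early and over 60% as late, so it is early; the per cent of the stretch measures something else, the place on the way. The path has a single stage.

We keep our eyes on two pairs of atoms, N8 with C1 and N7 with C9, and move along the path. The point at 51% of the stretch of the path in which the bonds change has an electronic energy at B3LYP-D3(BJ)/def2-SVP in the gas phase of 16.9 kcal/mol above the complex of the two partners, with 1.97 Å for N8-C1 (bond order 0.48), 2.15 Å for N7-C9 (0.43).

Then we look again at N8 with C1 and N7 with C9. The point at 96% of that stretch has an energy of -12.0 kcal/mol, with 1.53 Å for N8-C1 (bond order 0.91), 1.65 Å for N7-C9 (0.88).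

The point at 96% of that stretch is not the path's end: its energy stands 8.2 kcal/mol above the minimum at the product end of the path. For the step, the calculation gives a -20.2 kcal/mol reaction energy in electronic energy between the minima at the two ends of the path at B3LYP-D3(BJ)/def2-SVP in the gas phase.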